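The forecaster thought of a retro-ene fragmentation as soon as it saw `N/[N:4]=[N:2]\[CH2:5][CH:7](O)[OH:8]`. The drawn structures are quickly read. The starting material carries a carbon with two hydroxyl groups, C7, joined to a methylene carbon, C5, which in turn hangs on a chain of three nitrogens. The products are `[O:8]=[CH:7]O` and `[CH2:5]=[N:2][NH:4]N`. To get there, the hydroxyl hydrogen H8 has to leave O8 and land on N4, and the carbon skeleton has to part between C7 and C5. In labels: O8-H8 breaks, N4-H8 forms, C7-C5 breaks. The six atoms H8, O8, C7, C5, N2 and N4 close a ring at the transition state, and the labelled equation is `N/[N:4]=[N:2]\[CH2:5][CH:7](O)[OH:8]>>O[CH:7]=[O:8].N[NH:4][N:2]=[CH2:5]`.

The forecaster reasoned that this should be a comparatively easy case of its kind. It reasoned that the carbon leaving as the acid would be helped by the hydroxyl group that stays on it. The forecaster argued that the hydrogen was an acidic one moving to a basic nitrogen, so that this part of the change should be polar and favourable. It thought that the outer amino nitrogen would support negative character building up on N4. From these points the forecaster expected a barrier below that of an all-carbon retro-ene.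

On geometry, the forecaster pictured the carbon-carbon bond stretched beyond the midpoint of its breaking, with the hydrogen expected roughly midway between oxygen and nitrogen. The forecaster assumed favourable energetics that would pull the transition state toward the reactant side. It reasoned that the carbon-carbon bond would still have to be stretched before the proton could jump, so it guessed a central transition state.

Now to the saddle point itself. The calculation gives N4-H8 at 1.54 Å and O8-H8 at 1.06 Å and C7-C5 at 2.33 Å at the transition state. For reference, the path begins with O8-H8 measuring 0.97 Å at the reactant end of the path and C7-C5 measuring 1.53 Å. The hydrogen ends with N4-H8 measuring 1.02 Å at the product end of the path. The stationary point has a single imaginary frequency of 530i cm-1, and in that motion N4-H8 makes up 54% of the stretching of the three forming and breaking bonds in the imaginary mode.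

How far has each bond come? A word on the bookkeeping: bond orders are Wiberg bond orders in the IAO basis and charges are IAO charges, at B3LYP-D3(BJ)/def2-SVP. By that count, C7-C5 has made 68% of its change in bond order at the transition state. For the hydrogen, N4-H8 has made 26% of its change in bond order, and O8-H8 has made 26% of its change in bond order. On the sequence, along the path N4-H8 lags behind C7-C5, and along the path O8-H8 lags behind C7-C5. Across the whole change, along the path the bonds change in one stage. The calculation also gives -0.01 e on N4 at the reactant end of the path and then -0.19 e on N4 at the transition state.

Next comes the energy, and the convention needs stating: barriers are counted from the minimum at the reactant end of the path; unless something else is named they are given in electronic energy, in the gas phase, at ωB97M-V/def2-TZVP//B3LYP-D3(BJ)/def2-SVP. The calculation gives a barrier of 48.6 kcal/mol in electronic energy above the minimum at the reactant end of the path at ωB97M-V/def2-TZVP//B3LYP-D3(BJ)/def2-SVP in the gas phase. The choice of method matters here: on this one geometry the barrier in electronic energy above the minimum at the reactant end of the path in the gas phase comes to 40.3 kcal/mol at B3LYP-D3(BJ)/def2-SVP, 47.4 kcal/mol at M06-2X/def2-TZVP and 48.6 kcal/mol at ωB97M-V/def2-TZVP. From one end of the path to the other, the calculation gives a reaction energy of 0.2 kcal/mol in electronic energy between the minima at the two ends of the path at ωB97M-V/def2-TZVP//B3LYP-D3(BJ)/def2-SVP in the gas phase.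

That leaves the four guesses, item by item. On the climb, the blind forecast of 34.0 kcal/mol for the barrier in electronic energy above the minimum at the reactant end of the path at ωB97M-V/def2-TZVP//B3LYP-D3(BJ)/def2-SVP in the gas phase came out 14.6 kcal/mol too low. On the new bond to nitrogen, the blind forecast of 1.30 Å for N4-H8 at the transition state came out 0.24 Å too short. On the parting carbons, the forecast of 2.10 Å for C7-C5 came out 0.23 Å too short. On where the saddle point sits along the way, the blind forecast that the transition state would be central holds: the transition state is central.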